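In the step `C[C:4](O[C:7](N)=[C:2](C)C)=[O:9]>>C[C@:4]12O[C@@:7]1(N)[C:2](C)(C)[O:9]2`, C4 bears a methyl group and a double bond to O9, C7 bears an amino group, and C2 bears two methyl groups. A carbon-carbon bond forms, a carbon-oxygen bond forms, a carbon-carbon double bond becomes a single bond and a carbon-oxygen double bond becomes a single bond: this step and the other members of its class, steps that start from one molecule, taken from a public data set and computed anew, share this pattern of bonds. In the steps of one class the same bonds change and the same ones share an atom; the members have at most 9 non-hydrogen atoms. The reactant is an ester of acetic acid in which a single-bonded oxygen links the carbonyl carbon C4 to C7. C7 and C2 are the two ends of a carbon-carbon double bond, so the ester oxygen and the amino group share one alkene end, and the two methyl groups occupy the other. C7-C4 forms between the carbonyl carbon and the alkene carbon that bears the ester oxygen. C2-O9 forms between the carbonyl oxygen and the alkene carbon that bears the two methyl groups. C7-C2 drops to a single bond, and C4-O9 drops to a single bond. The product is a bicycle in which C7-C4 is shared by two new rings: a three-membered ring closed by the former ester oxygen, and a four-membered ring that also contains C2 and O9. C4 now bears its methyl group and two ring oxygens, and C7 bears the amino group and one ring oxygen. Counted from the minimum at the reactant end of the path: electronic energies, gas phase, geometries from B3LYP-D3(BJ)/def2-SVP throughout. From M06-2X/def2-TZVP to ωB97M-V/def2-TZVP this step's barrier goes from 84.0 kcal/mol to 80.9 kcal/mol: by -3.1 kcal/mol. Among the 118 steps of its class computed alike the median move is -1.8 kcal/mol; between -2.7 kcal/mol and -0.7 kcal/mol lie eight of ten: this step lies under the lower end of that span. The barrier at ωB97M-V/def2-TZVP of a next step computed alike is estimated by its barrier at M06-2X/def2-TZVP with the class's median added, give or take 1.1 kcal/mol: of the steps counted, eight of ten or more bear that out. Left as it stands, this step's 84.0 kcal/mol at M06-2X/def2-TZVP lies 3.1 kcal/mol from its barrier at ωB97M-V/def2-TZVP; once the median is added the distance is 1.3 kcal/mol (the sum: 82.2 kcal/mol): outside the allowance. This step is one of the 118 steps counted.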